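What sits on the reacting atoms? In ethane, `C[CH3:9]`, the carbon C9 carries a methyl group and the hydrogen H9. In the second reactant, `C[C:7]#[C:1][NH2:4]`, C7 and C1 share a triple bond; C7 bears a methyl group, and C1 bears the amino nitrogen N4.

Which bonds have to change? The product is `C[CH:7]([C-:1]=[NH2+:4])[CH2:9]C`. C9-H9 breaks. C7-H9 forms and C9-C7 forms, both at the same carbon, so C7, H9 and C9 make up a ring of three atoms at the saddle point. As drawn, C7-C1 drops to a single bond and N4-C1 rises to a double bond, and the product is drawn with a negative formal charge on C1 and a positive one on N4.

What would one expect from the structures alone? The forecaster reasoned that nothing in ethane is polarised or weakened. It reasoned that the amino group could help by pushing electron density toward C7 and by supporting the positive charge at N4, but that it could not remove the cost of separating charges without a surrounding medium. The barrier was therefore expected to be very high.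

On geometry, the forecaster pictured the step as a carbene-type insertion. It thought that the light hydrogen, able to bridge, would move first, so that C9-H9 should be stretched beyond its normal length at the saddle point. It expected C9-C7 to remain long there, and it reasoned that the two carbons would approach only once the hydrogen transfer was advanced and that the methyl groups on both reactants would hinder a close approach. In terms of bond order, the forecaster concluded that the breaking of C9-H9 would have come further than the forming of C9-C7.

How long are the three bonds at the saddle point? The calculation gives C7-H9 at 1.15 Å and C9-C7 at 2.29 Å and C9-H9 at 1.61 Å at the transition state. On the carbon-carbon distance: the forecast of 2.20 Å for C9-C7 is 0.09 Å shorter than the calculated value and counts as a hit. On the breaking bond: the forecast of 1.38 Å for C9-H9 is 0.23 Å shorter than the calculated value.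

How far has each bond come? A word on terms is needed here: by bond order is meant the Wiberg bond order in the IAO basis, by charge the IAO charge, at B3LYP-D3(BJ)/def2-SVP on the data set's geometries. The calculation finds that C9-H9 has made 75% of its change in bond order at the transition state, and that C9-C7 has made 36% of its change in bond order. On these two bonds: the blind forecast that C9-H9 would be further along than C9-C7 at the transition state holds: C9-H9 is further along than C9-C7 at the transition state. For the new bond to hydrogen, C7-H9 has made 74% of its change in bond order at the transition state. Between the two forming bonds, the bond order of C7-H9 at the transition state, 0.68, is larger than that of C9-C7, 0.36.

Which side does the saddle point look like? The calculation says that on average the three forming and breaking bonds stand at 62% of their change in bond order at the transition state, and the transition state is late.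

What has become of the triple bond and of the bond to nitrogen? The saddle point shows C7-C1 with a bond order of 1.70 at the transition state and N4-C1 with a bond order of 1.43.

Where does the charge sit in the three-membered ring? The calculation puts a charge of -0.34 e on C9, a charge of 0.19 e on H9 and a charge of -0.17 e on C7.

Now the energies, and a convention for them: energies are given in electronic energy at B3LYP-D3/TZVP in the gas phase, unless something else is named, and a barrier is counted from the separate reactants, each as the data set optimised it on its own. The RGD1 data set gives the energies, at B3LYP-D3/TZVP; ours, on the set's geometries, are the bond orders and charges, at B3LYP-D3(BJ)/def2-SVP; the set assigned the saddle point to this reaction with a trained classifier, and it reports no path followed from it at a DFT level.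

How high is the barrier? The calculation gives a barrier of 57.3 kcal/mol in electronic energy at B3LYP-D3/TZVP in the gas phase (above the separate reactants, each as the data set optimised it on its own). On this height: the blind forecast of 68.0 kcal/mol for the barrier in electronic energy at B3LYP-D3/TZVP in the gas phase (above the separate reactants, each as the data set optimised it on its own) lies 10.7 kcal/mol over the calculated value.

How do the two sides compare? The calculation gives a reaction energy of -2.2 kcal/mol in electronic energy at B3LYP-D3/TZVP in the gas phase (between the molecules of the two sides, each as the data set optimised it on its own).

And the way back? For the reverse reaction the calculation gives a 59.5 kcal/mol reverse barrier in electronic energy at B3LYP-D3/TZVP in the gas phase (above the product as the data set optimised it on its own).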